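Question: what happens to the bonds when the two partners of the reaction below combine, and how high is the barrier on the path?

The reaction as drawn is `C[C:4]#[N+:8][CH2-:6].C[C:7](C1CCC1)=[CH2:9]>>C[C:4]1=[N:8][CH2:6][C@@:7](C)(C2CCC2)[CH2:9]1`.

The answer begins at the reactant end of the path, where both partners still have the bonds drawn for them. In the nitrogen-containing partner, a chain of three heavy atoms carries the reaction: C4, which also bears a methyl group, is bonded to the positively charged N8, and N8 is bonded to C6, a methylene carbon with a formal negative charge. In the other partner, C7 bears a methyl group and a cyclobutyl ring, and a double bond joins C7 to C9, a terminal methylene carbon. As drawn, from left to right, this step is a 1,3-dipolar cycloaddition of a nitrile ylide to an alkene.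

Reading the two sides against each other gives the changes. Two bonds form, C4-C9 and C6-C7, so each end of the chain is joined to one of the two alkene carbons. C9-C7 drops to a single bond, and C4-N8 drops from a triple to a double bond. C6-N8 is drawn as a single bond on both sides. The drawn product holds a ring of five atoms, four of them carbon and one nitrogen, with one carbon-nitrogen double bond in the ring. C7 carries four carbon neighbours there: its methyl group, the cyclobutyl ring, C6 and C9. The methyl group on C4 stays in place, and the cyclobutyl ring is drawn unchanged on both sides. Two things stay open, and the structures alone leave both to the calculation: the place of the transition state, and the order in which the two bonds change.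

Unless something else is named, barriers are counted from the complex of the two partners and given in electronic energy, in the gas phase, at B3LYP-D3(BJ)/def2-SVP. The charges are IAO charges and the bond orders are of Wiberg's kind, in the IAO basis.

Where on the path does the transition state lie? In the calculation, 39% of the stretch of the path in which the bonds change lies before the transition state. The atoms to look at are the two pairs C4 with C9 and C6 with C7, and in the computed path the point at 39% of the stretch of the path in which the bonds change has an electronic energy at B3LYP-D3(BJ)/def2-SVP in the gas phase of 11.2 kcal/mol above the complex of the two partners, with 2.41 Å for C4-C9 (bond order 0.24), 2.53 Å for C6-C7 (0.22). The calculation gives a barrier of 11.2 kcal/mol in electronic energy above the complex of the two partners at B3LYP-D3(BJ)/def2-SVP in the gas phase. Beside it stands a barrier of 13.5 kcal/mol in electronic energy above the complex of the two partners at ωB97M-V/def2-TZVP//B3LYP-D3(BJ)/def2-SVP in the gas phase.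

How far have the two forming bonds come at the transition state? The two forming bonds have made 24% of their change in bond order at the transition state, on average: by that measure (under 40% early, over 60% late) it is early; where it lies on the way, in per cent of the stretch, is another measure. Which of C4-C9 and C6-C7 has come further there? At the transition state, C4-C9 and C6-C7 are about equally far along.

Do C4-C9 and C6-C7 change together or one after the other? Along the path C4-C9 and C6-C7 change together. Bond by bond, C4-C9 has made half of its change by 57% of the stretch of the path in which the bonds change, and C6-C7 has made half of its change by 57% of that stretch. Along the path the bonds change in one stage.

Turning again to C4 with C9 and C6 with C7, the point at 97% of the stretch of the path in which the bonds change has an electronic energy at B3LYP-D3(BJ)/def2-SVP in the gas phase of 43.4 kcal/mol below the complex of the two partners, with 1.73 Å for C4-C9 (bond order 0.93), 1.73 Å for C6-C7 (0.90). The path goes on beyond the point at 97% of that stretch: the energy there is still 21.4 kcal/mol above the minimum at the product end of the path. The step comes with a -64.8 kcal/mol reaction energy in electronic energy between the minima at the two ends of the path at B3LYP-D3(BJ)/def2-SVP in the gas phase. This step's reaction energy is better taken from ωB97M-V/def2-TZVP, which on the same geometries gives -72.9 kcal/mol.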